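In `FC(F)(F)[C:8]#[N+:1][S-:2].C1C[C:7](=[O:6])CCO1>>FC(F)(F)[C:8]1=[N:1][S:2][C:7]2(CCOCC2)[O:6]1` the bonds to be made are C8-O6 and S2-C7, and the bonds to be reduced in order are C8-N1 and O6-C7.

The step drawn here, read from left to right, is a 1,3-dipolar cycloaddition of a nitrile sulfide to a carbonyl group.

What is the nitrile sulfide? It is `FC(F)(F)[C:8]#[N+:1][S-:2]`, an open chain of three atoms, C8, N1 and S2. C8 and N1 share a triple bond, and N1 and S2 share a single bond. The drawing places a formal positive charge on N1 and a formal negative charge on S2. C8 carries a trifluoromethyl group, the one substituent on the chain, and N1 and S2 bear nothing further.

What carries the carbonyl group? The second molecule, `C1C[C:7](=[O:6])CCO1`, is a cyclic ketone, a six-membered ring of five carbons and one oxygen. C7 is the carbonyl carbon and O6 is its oxygen. C7 bears no hydrogen. It is flanked by two methylene groups, and each of these leads through a further methylene group to the ring oxygen. O6 is bonded to C7 alone.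

Which end of the chain meets which end of the carbonyl group? As drawn, the carbon end of the chain meets the oxygen, and the sulfur end meets the carbonyl carbon. C8-O6 forms and S2-C7 forms in the same step. N1 gains no new partner.

What becomes of the old bonds? C8-N1 goes from the triple bond of the chain to a double bond, and O6-C7 drops to a single bond. The link between nitrogen and sulfur stays single. Nothing is broken off and no hydrogen moves, so every atom of both molecules is found again in the product.

What does the product look like? It is `FC(F)(F)[C:8]1=[N:1][S:2][C:7]2(CCOCC2)[O:6]1`, with a new five-membered ring that runs through C8, N1, S2, C7 and O6. This ring and the six-membered ring of the ketone share one carbon, C7, a spiro centre. C7 now has four single bonds, to O6, to S2 and to its two methylene groups. C8 keeps its trifluoromethyl group and is bonded to O6 and N1. The formal charges of the chain are gone from the drawing.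

Energies are electronic, at B3LYP-D3(BJ)/def2-SVP in the gas phase, counted from the complex of the two partners; how far a bond has come means the share made of its change in Wiberg bond order between the path's two ends. 12.8 kcal/mol up to the saddle point, -30.1 kcal/mol from end to end of the path. The saddle point in numbers: C8-O6 1.90 Å (bond order 0.34) and S2-C7 2.81 Å (bond order 0.24).

At the saddle point the two forming bonds have come 29% of their way on the mean; its class, 56 steps computed alike, has a median of 32%, with eight of ten from 29% to 34%: this step lies at the lower edge of that span, within a point of its end. Halved at the median of their reaction energies, -23.5 kcal/mol, these steps show a median of 31% at the saddle points of the more downhill half and of 32% in the other half: within a point of each other: in this class the two halves do not part; this step is of the more downhill half. Its class beside two others computed alike, in the order of their median reaction energies; each gives that median and the median of how far the bonds have come at the saddle points: an intramolecular Diels-Alder reaction, 342 steps: -36.4 kcal/mol, 35%; this step's class, 56 steps: -23.5 kcal/mol, 32%; a 1,5-electrocyclisation of a vinyldiazo compound to a 3H-pyrazole, 73 steps: -2.4 kcal/mol, 41%. Within 3 points of the median of this step's class: there lie eight of ten or more of its steps, and so much a next step of the class has to allow for. B3LYP-D3(BJ)/def2-SVP puts this step's reaction energy too high: on the same geometries ωB97M-V/def2-TZVP gives -40.9 kcal/mol. At ωB97M-V/def2-TZVP the median reaction energy for this step's class would be about -36 kcal/mol in place of -23.5 kcal/mol. At ωB97M-V/def2-TZVP the median reaction energy for the 1,5-electrocyclisation of a vinyldiazo compound to a 3H-pyrazole would be about -9 kcal/mol in place of -2.4 kcal/mol.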